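I start with the drawing: `C[Si](C)(C)CC[C:8]#[CH:9].C[S:3][OH:7]>>C[Si](C)(C)CC[C:8](=[CH2:9])[S@@:3](C)=[O:7]`. C8 is the inner alkyne carbon. It carries a two-carbon chain that ends in a trimethylsilyl group. C9 is the terminal alkyne carbon, and it carries one hydrogen of its own. In the other molecule, S3 carries a methyl group and O7, and O7 carries H7.

Now I read across the arrow. The former H7 stands on C9 on the right, so C9-H7 forms and O7-H7 breaks. S3 stands on C8 on the right, so C8-S3 forms. That makes two bonds formed and one broken. C9-C8 is drawn triple on the left and double on the right, and S3-O7 goes from single to double. The step drawn here, read from left to right, is a syn addition of a sulfenic acid to an alkyne over five centres, giving the vinyl sulfoxide.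

I take the saddle point optimised at B3LYP-D3(BJ)/def2-SVP, along with the minima on both sides. Every other level here is a single point on those geometries. Three things are open. How high is the barrier at each level? What is the reaction energy at each level? How far does each barrier differ from the one at the geometry's own level?

I fix the convention now: read every energy as electronic energy at B3LYP-D3(BJ)/def2-SVP in the gas phase unless the sentence names something else, and every barrier as measured from the separated molecules. I begin with the level of the geometry. The saddle point comes out with a barrier in electronic energy above the separated molecules at B3LYP-D3(BJ)/def2-SVP in the gas phase that comes to 6.7 kcal/mol. The first single-point level gives a barrier in electronic energy above the separated molecules at M06-2X/6-311+G(d,p)//B3LYP-D3(BJ)/def2-SVP in the gas phase that comes to 15.3 kcal/mol. The second single-point level gives a barrier in electronic energy above the separated molecules at PBE0-D3(BJ)/def2-TZVP//B3LYP-D3(BJ)/def2-SVP in the gas phase that comes to 4.9 kcal/mol.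

Now the reaction energies, in the same order. For the step as drawn, the calculation finds a reaction energy in electronic energy between the separate, relaxed molecules of the two sides at B3LYP-D3(BJ)/def2-SVP in the gas phase that comes to -29.3 kcal/mol. The first single-point level has a reaction energy in electronic energy between the separate, relaxed molecules of the two sides at M06-2X/6-311+G(d,p)//B3LYP-D3(BJ)/def2-SVP in the gas phase that comes to -21.1 kcal/mol. The second has a reaction energy in electronic energy between the separate, relaxed molecules of the two sides at PBE0-D3(BJ)/def2-TZVP//B3LYP-D3(BJ)/def2-SVP in the gas phase that comes to -37.2 kcal/mol.

That leaves the last question, and I keep the same order. For the first single-point level, from B3LYP-D3(BJ)/def2-SVP to M06-2X/6-311+G(d,p)//B3LYP-D3(BJ)/def2-SVP the barrier, counted from the separated molecules, rises by 8.6 kcal/mol; both barriers are in electronic energy in the gas phase. For the second, from B3LYP-D3(BJ)/def2-SVP to PBE0-D3(BJ)/def2-TZVP//B3LYP-D3(BJ)/def2-SVP the barrier, counted from the separated molecules, falls by 1.8 kcal/mol; both barriers are in electronic energy in the gas phase. Outside that comparison, ωB97M-V/def2-TZVP, which benchmarks usually find more accurate, gives this step a barrier of 12.5 kcal/mol and a reaction energy of -31.3 kcal/mol on the same geometries.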